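The bonds of `C[CH:1]=[N+:8]=[N-:2].C[C:5]1=[CH:4]C(=O)OC1=O>>C[C@@H:1]1[N:8]=[N:2][C@H:4]2C(=O)OC(=O)[C@@:5]12C` change in a ring of five reacting atoms at the saddle point: C1, N8, N2, C4 and C5.

The step drawn here, read from left to right, is a 1,3-dipolar cycloaddition of a diazo compound to an alkene.

What are the two molecules? The one on the left, `C[CH:1]=[N+:8]=[N-:2]`, is diazoethane. Its chain runs from a methyl group to C1, then to N8, then to N2. C1 carries that methyl group and one hydrogen, N8 carries the formal positive charge, and the terminal N2 carries the formal negative charge. The partner, `C[C:5]1=[CH:4]C(=O)OC1=O`, is citraconic anhydride: a five-membered ring made of two carbonyl carbons, the oxygen that links them, and the alkene carbons C4 and C5.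

What sits at the alkene carbons? C5 bears a methyl group and one of the carbonyl carbons. C4 bears a hydrogen and the other carbonyl carbon.

Which atoms join? C1, the carbon of the diazo unit, bonds to C5, the alkene carbon with the methyl group: C1-C5 forms. The terminal nitrogen bonds to C4, the alkene carbon with the hydrogen: N2-C4 forms.

Which drawn bonds change their order? C1-N8 drops to a single bond, and C5-C4 drops to a single bond. Between N8 and N2 a double bond stands on both sides of the drawing.

What is new in the product, `C[C@@H:1]1[N:8]=[N:2][C@H:4]2C(=O)OC(=O)[C@@:5]12C`? A new ring of C1, N8, N2, C4 and C5 shares C5-C4 with the anhydride ring. N8 and N2 bear no formal charge now. C5 now bears four carbons, and C1, C4 and C5 are each drawn as stereocentres.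

B3LYP-D3(BJ)/def2-SVP for energies, geometries and harmonic frequencies alike, ideal gases at 298.15 K and 1 atm each; in this class two molecules meet at the saddle point, and barriers count from the separated molecules. Added here are the changes in zero-point energy and thermal enthalpy and the entropy term, which is minus the temperature times the change in entropy. 5.0 kcal/mol in electronic energy, 20.5 kcal/mol in free energy: a correction of +15.5 kcal/mol. By itself the entropy term is +14.6 kcal/mol: two molecules that moved freely are one unit at the saddle point, and that motion is now vibration. 641 reactions of the class are counted: their median correction is +14.4 kcal/mol, and four of five run from +13.4 kcal/mol to +15.5 kcal/mol; here it lies at the upper end of that range. Among these reactions a correction of +14.4 kcal/mol brought the electronic barrier to the one in free energy, within a margin of 1.1 kcal/mol, in at least four cases in five. Here: 5.0 kcal/mol plus 14.4 kcal/mol makes 19.4 kcal/mol, against 20.5 kcal/mol computed: 1.1 kcal/mol apart, inside the margin.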